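`COC(=O)c1ccc(/[CH:8]=[CH:2]/[CH2:7][B:3](Cl)Cl)cc1>>COC(=O)c1ccc([C@H:8]([CH:2]=[CH2:7])[B:3](Cl)Cl)cc1`

`C[Si](C)(C)/[CH:8]=[CH:2]/[CH2:7][B:3](Cl)Cl>>C[Si](C)(C)[C@H:8]([CH:2]=[CH2:7])[B:3](Cl)Cl`

Each of the two reactions drawn here, read from left to right, is a 1,3-borotropic shift of an allylboron compound.

The 4-(methoxycarbonyl)phenyl member and the trimethylsilyl member share the same reacting core: an allyl chain of three carbons, C7, C2 and C8, with boron B3 on the methylene carbon C7 and two chlorine atoms on B3. As drawn, C2 and C8 are joined by a double bond, and each of these two carbons carries one hydrogen.

The bond changes are the same in both reactions. A new bond B3-C8 forms and the bond B3-C7 breaks, taking boron from one end of the chain to the other. C2-C8 drops to a single bond, and C7-C2 rises to a double bond. Both chlorine atoms remain on B3.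

The one group that differs sits directly on C8, the carbon that takes up boron. In the 4-(methoxycarbonyl)phenyl member, C8 carries a benzene ring, and the methoxycarbonyl group stands on the ring carbon opposite the one bonded to C8. In the trimethylsilyl member, C8 carries a silicon atom bearing three methyl groups.

Each product has a terminal vinyl unit made of C2 and C7, attached to C8. C8 now holds four different substituents: hydrogen, the vinyl unit, the dichloroboron unit and the member's own group. It is drawn with one defined configuration.

The kind of energy and the level stay the same throughout: electronic energy, at B3LYP-D3(BJ)/def2-SVP; each structure is the one optimised in the gas phase, and the solvent model is laid on it by a single point; at 1.0 kcal/mol or less a gap counts as too close to call; a barrier means, for both members, the height above the reactant at its lowest located minimum.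

In the gas phase, the 4-(methoxycarbonyl)phenyl member has a barrier of 26.1 kcal/mol and the trimethylsilyl member one of 21.2 kcal/mol: the trimethylsilyl member has the lower one, by 4.9 kcal/mol.

The 4-(methoxycarbonyl)phenyl member comes to a barrier of 23.3 kcal/mol in a conductor-like polarizable continuum model of acetonitrile, the trimethylsilyl member to one of 18.4 kcal/mol; the gap is 4.9 kcal/mol, and the lower barrier is the trimethylsilyl member's.

The change from the gas phase to the conductor-like model of acetonitrile moves the 4-(methoxycarbonyl)phenyl member's barrier by -2.8 kcal/mol and the trimethylsilyl member's by -2.8 kcal/mol; the gap, the trimethylsilyl member's barrier less the 4-(methoxycarbonyl)phenyl member's, stays at -4.9 kcal/mol: no move, to the tenth.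

Over 90 counted pairs, made of 91 reactions of this class, a gap moves by 0.2 kcal/mol in the median where a barrier moves by 0.5 kcal/mol (sizes alone), and by 0.4 kcal/mol or less in eight pairs of ten; 56 of the pairs have a gap that is called in the gas phase: in the conductor-like model of acetonitrile the order is kept in 54 of these, turned round in none and too close to call in 2; the count holds this pair too.

Where a further pair of the class comes in, the gap in the gas phase carries over to the conductor-like model of acetonitrile as it is, within 0.4 kcal/mol in eight cases of ten; a single barrier is another matter: its median move, 0.5 kcal/mol, is at least twice the gap's, 0.2 kcal/mol; these numbers leave aside how near the continuum model comes to the truth.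

This pair's gap moves by 0.0 kcal/mol, within the 0.4 kcal/mol that eight of ten keep; the pair's order holds: the trimethylsilyl member has the lower barrier in the gas phase and in the conductor-like model of acetonitrile.

How often such an estimate holds was counted on some computed cases of the class; for further cases it may hold less often.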